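`Br[C:5]#[N+:8][O-:6].FC(F)(F)[N:9]=[CH2:3]>>FC(F)(F)[N:9]1[C:5](Br)=[N:8][O:6][CH2:3]1`

`Br[C:5]#[N+:8][O-:6].N#CC[N:9]=[CH2:3]>>N#CC[N:9]1[C:5](Br)=[N:8][O:6][CH2:3]1`

Read from left to right, both reactions drawn here are of one class: each is a 1,3-dipolar cycloaddition of a nitrile oxide to an imine.

One change between the two drawings: the group on N9. The trifluoromethyl member has a carbon on N9 carrying three fluorines; the cyanomethyl member has a methylene carbon on N9 carrying a cyano group. Everything else in the drawings is identical. The partner in both is the same nitrile oxide: C5 bears the bromine and is triple-bonded to N8, N8 has the positive formal charge, and O6, bound to N8, has the negative one. The other molecule is an imine, with a double bond between N9 and the methylene end C3. Note for later: the two ends of the nitrile oxide, C5 and O6, meet the two ends of the imine, N9 and C3. Two bonds form, C5-N9 and O6-C3, the same in both members. No bond breaks as drawn: N9-C3 drops to a single bond and C5-N8 drops to a double bond. That puts the changed group directly on an atom that gains a bond. Each product is a neutral five-membered ring, N9, C3, O6, N8, C5 and round to N9, with bromine on C5 and the varied group still on N9.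

The zero of both barriers is the separated molecules; the kind of energy and the level stay the same throughout: electronic energy, at B3LYP-D3(BJ)/def2-SVP; both media are asked on one set of geometries, optimised in the gas phase; gaps of 1.0 kcal/mol or less are left uncalled.

The trifluoromethyl member comes to a barrier of 5.3 kcal/mol in the gas phase, the cyanomethyl member to one of 6.5 kcal/mol: the trifluoromethyl member has the lower one, by 1.2 kcal/mol.

In a conductor-like polarizable continuum model of acetonitrile the calculation gives 8.1 kcal/mol for the trifluoromethyl member and 7.6 kcal/mol for the cyanomethyl member, a gap of 0.5 kcal/mol: too close to call.

The barriers move by +2.8 kcal/mol for the trifluoromethyl member and by +1.1 kcal/mol for the cyanomethyl member between the gas phase and the conductor-like model of acetonitrile; the gap, the cyanomethyl member's barrier less the trifluoromethyl member's, goes from +1.2 kcal/mol to -0.5 kcal/mol: a move of 1.7 kcal/mol.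

Over 67 counted pairs, made of 59 reactions of this class, the same change of medium moves a barrier by 2.5 kcal/mol in the median and a pair's gap by 0.4 kcal/mol, sizes without sign; eight of ten gaps move by 1.6 kcal/mol or less; counted over the 56 pairs whose gap is called in the gas phase: the same order in the conductor-like model of acetonitrile in 51, the other order in none, too close to call in 5; the count holds this pair too.

Turning to a further pair of the class, the gap in the conductor-like model of acetonitrile is estimated as the gap in the gas phase, plus or minus 1.6 kcal/mol in eight cases of ten; against a gap's 0.4 kcal/mol, a barrier's own median move is 2.5 kcal/mol: twice as much or more; none of these numbers says how accurate the continuum model is.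

For this pair the gap's move is 1.7 kcal/mol: beyond the 1.6 kcal/mol of eight in ten; and the order that is called in the gas phase cannot be called in the conductor-like model of acetonitrile.

How often such an estimate holds was counted on some computed cases of the class; for further cases it may hold less often.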